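The bonds that have to be made and broken are read from the labels of `C=[C:8](C)[CH:9](C)[NH:4][CH:7]=O>>[H]/[N:4]=[CH:9]/C.C=[C:8](C)[CH:7]=O`: C8-C7 forms, while C8-C9 and C7-N4 break. In this step, as in every member of its class, a carbon-carbon bond forms, a carbon-carbon bond breaks, a carbon-nitrogen bond breaks and a carbon-nitrogen single bond becomes a double bond; the members are steps that start from one molecule, all from two public data sets and recomputed here. The sorting looks at the changing bonds and at which of them share an atom, at nothing beyond in the molecule; the members hold up to 10 non-hydrogen atoms. The reactant `C=[C:8](C)[CH:9](C)[NH:4][CH:7]=O` is a single open-chain formamide. Its formyl carbon C7 carries a hydrogen and a doubly bonded oxygen and is singly bonded to N4. N4 bears one hydrogen and links C7 to C9. C9 is a saturated carbon that carries a hydrogen and a methyl group and joins N4 to C8. C8 is an alkene carbon: it bears a methyl group and a double bond to a terminal methylene group. C7 and C8 are separate in the reactant, with N4 and C9 lying between them. At the saddle point the reacting atoms C7, C8, C9 and N4 form a ring of four atoms. The one molecule comes apart into two: the imine `[H]/[N:4]=[CH:9]/C`, in which C9-N4 has risen to a double bond, and the unsaturated aldehyde `C=[C:8](C)[CH:7]=O`, in which C7 now bears C8 in place of N4. Barriers from the minimum at the reactant end of the path, in electronic energy, in the gas phase, on geometries optimised at B3LYP-D3(BJ)/def2-SVP. This step's barrier is 94.8 kcal/mol at M06-2X/def2-TZVP and 95.2 kcal/mol at ωB97M-V/def2-TZVP: it moves by +0.4 kcal/mol. Eight of ten of the 162 steps of its class computed alike show a move between -1.4 kcal/mol and +1.0 kcal/mol, with a median of -0.3 kcal/mol: this step lies inside that span. The class's median move is small, -0.3 kcal/mol, so it is the allowance that counts; the barrier at ωB97M-V/def2-TZVP of a next step computed alike is estimated by its barrier at M06-2X/def2-TZVP with the class's median added, give or take 1.3 kcal/mol: it held in eight of ten or more of these steps. With nothing added this step's barriers at M06-2X/def2-TZVP and at ωB97M-V/def2-TZVP lie 0.4 kcal/mol apart; with the median added the sum reads 94.5 kcal/mol and misses by 0.7 kcal/mol: within the allowance; here the barrier at M06-2X/def2-TZVP taken as it is lies nearer than the sum. The 162 steps counted include this step.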